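How high is the barrier for the step drawn here?

`[Rh+2:5]<-1<-2<-3<-4([O:2]C(C(C)(C)C)=[O:6])(<-[n:1]5c(-c6[cH:3]c(c(cc6)O)C)cc(-c6ccccc6)cc5N(C)CC(C)C)<-[c]5(C)[c]1(C)[c-]2([c]3(C)[c]45C)C>>[Rh+2:5]<-1<-2<-3<-45(<-[O:2]=C(C(C)(C)C)[OH:6])(<-[c]6([c]4([c-]3(C)[c]2([c]16C)C)C)C)<-[n:1]1c(-c2[c:3]5c(C)c(O)cc2)cc(cc1N(C)CC(C)C)-c1ccccc1`

What happens here is a carbon-hydrogen cleavage at rhodium in which a bound carboxylate takes the hydrogen. In the drawing Rh5-C3 and H3-O6 form while C3-H3 breaks. The energies and structures rest on OrbMol v2, a neural network potential. An arrow shows a ligand atom that lends electrons to the metal, and arrows from neighbouring carbons stand for one side-on hold. The ligands of Rh5 at the start include pentamethylcyclopentadienyl and pivalate. N1 of a pyridine ring also lends electrons to the metal; one carbon beside N1 carries the aryl ring that holds C3, the other carries an amino group with methyl and isobutyl arms, and a phenyl group sits opposite N1. On the aryl ring, a methyl group stands next to C3, with a hydroxyl group beyond it. O2 is the pivalate oxygen on the metal, and O6 is its carbonyl oxygen. Though it is not drawn, at the start C3 is in contact with Rh5. The start is the form with one carboxylate arm free, and the cost of getting there from the chelate is left out.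

A forecaster was given the structures, the kind of step and a remark on the starting form, and no number. It took the metal for a crowded, electron-poor cationic centre, and it reasoned that with C3 already touching Rh5 the main cost lay in twisting the aryl ring towards the chelate plane and swinging O6 onto H3. Pivalate seemed to it a fairly strong base, and the cationic metal seemed to make the arene carbon-hydrogen bond more acidic, so it pictured a concerted and fairly easy transfer. Against this it set the methyl next to C3, pressing on the ring at the metal and on the pivalate, and the branched amino group beside N1, which crowded the ring methyls and weakened the pyridine hold, while the hydroxyl counted for little; together these pushed its barrier to a moderate value. For the final form it weighed a strong rhodium-aryl bond and a new oxygen-hydrogen bond against the loss of the stronger anionic oxygen attachment and added strain, and it placed that form slightly uphill. At the saddle point it pictured the bond from Rh5 to C3 nearly formed, held slightly long by the crowding, and C3-H3 well stretched with the proton roughly midway.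

OrbMol v2 approximates ωB97M-V/def2-TZVPD, and a small network taught at that level on similar steps corrected the electronic energies. The whole is a singly charged cation, treated without a counterion. Gas-phase electronic energy is meant, measured from the starting form. The step requires a climb of 7.2 kcal/mol to the saddle point. The barrier belongs to a single starting conformer. The forecast of 14.0 kcal/mol for the barrier was 6.8 kcal/mol too high. Counted from the start, the final form is 9.7 kcal/mol lower. For the end minus the start the guess stood at 3.5 kcal/mol, 13.2 kcal/mol too high. The electronic energies include no zero-point energy, while a hydrogen moves in this step.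

The geometry carries the comparison further. Rh5-C3 goes from 2.53 Å before the step to 2.19 Å at the saddle and to 2.04 Å after the step. The guess for Rh5-C3 at the saddle point, 2.23 Å, ended up 0.04 Å too long. C3-H3 moves from 1.09 Å before the step to 1.32 Å at the transition state. On C3-H3 at the saddle the forecaster said 1.38 Å, which is 0.06 Å too long. H3-O6 moves from 1.33 Å at the saddle point to 0.98 Å after the step. At the saddle point the angle C3-H3-O6 comes to 166°. In the final form the acid stays on Rh5 through O2, and Rh5, C3 and N1 belong to a five-membered ring. Rh5-O2 is 2.08 Å before the step, 2.12 Å at the transition state and 2.17 Å after the step. The angle N1-Rh5-C3 moves from 77° at the transition state to 79° after the step. The angle O2-Rh5-C3 is 93° in the transition state. The remaining steps of the cycle were left out.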